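On seeing `Clc1ccc([C:9]#[N+:4][S-:7])cc1.Cl[C:1]#[CH:8]>>Clc1ccc(-[c:9]2[n:4][s:7][cH:8][c:1]2Cl)cc1`, the forecaster reasoned that a linear dipole with a negative sulfur at one terminus and the nitrile carbon C9 at the other would meet a small and rather electron-poor alkyne. The step drawn here, read from left to right, is a 1,3-dipolar cycloaddition of a nitrile sulfide to an alkyne. Partner A is `[S-:7][N+:4]#[C:9]c1ccc(Cl)cc1`, which bears N4, S7 and C9, and partner B is `[CH:8]#[C:1]Cl`, which bears C1 and C8. Read off the drawing, partner A runs from C9, which carries the chlorinated benzene ring, through a triple bond to a formally positive N4 and ends on a formally negative S7. Partner B is a two-carbon alkyne, with the chlorine on C1 and the hydrogen on C8. The product holds a five-membered ring. Going round that ring one meets C9, N4, S7, C8 and C1, with the chlorine still on C1 and the benzene ring still on C9. Two bonds form, C9-C1 and S7-C8.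

The forecaster reasoned that the chlorine would withdraw electron density from C1 and make that carbon the more electrophilic end of the alkyne. It mistakenly thought that C9 would be the more nucleophilic end of the dipole, pushed by the aryl ring; in a nitrile sulfide the nucleophilic end is the sulfur. The forming C9-C1 distance was thought to be somewhat short of a typical partial carbon-carbon bond in a cycloaddition, because the chlorine should activate C1. S7-C8 was expected to stand much longer, since sulfur should engage more weakly and should bring a larger covalent radius. The forecaster argued that closing the five-membered ring would release a great deal of energy. That driving force should place the transition state early on the path from the complex, with both bonds still long and the alkyne only slightly bent. The forecaster judged partner A a reactive dipole of high energy with a small orbital gap toward alkynes. It concluded that both features should ease the climb from the complex to the saddle point.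

Geometry comes first, at the saddle point that connects the complex with the product. Each forming contact can be read there by its length. The optimised structure has a C9-C1 distance of 2.38 Å at the transition state. The forecast of 2.20 Å for C9-C1 came out 0.18 Å too short. Across the ring, the sulfur end shows an S7-C8 distance of 2.67 Å. The forecast of 2.60 Å for S7-C8 came out 0.07 Å too short, which counts as a hit. Against these stand a C9-C1 distance of 1.45 Å at the product end of the path and an S7-C8 distance of 1.72 Å.

Next come the bond orders. The bond orders are of Wiberg's kind, in the IAO basis, at B3LYP-D3(BJ)/def2-SVP. The saddle point carries a bond order of 0.21 for C9-C1 at the transition state and a bond order of 0.25 for S7-C8. Beside them stand a bond order of 2.18 for C9-N4 and a bond order of 2.57 for C1-C8. C9-C1 has covered 17% of the way to its product bond order, and S7-C8 has covered 21% of the way to its product bond order. On average the two forming bonds stand at 19% of their change in bond order. The blind forecast that the transition state would be early holds: the saddle point is early.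

Energies are the next question. Barriers are counted from the complex of the two partners; unless something else is named they are given in electronic energy, in the gas phase, at B3LYP-D3(BJ)/def2-TZVP//B3LYP-D3(BJ)/def2-SVP. Turning to the frontier orbitals of the separate partners, the gap from the HOMO of partner B to the LUMO of partner A at B3LYP-D3(BJ)/def2-SVP, 5.4 eV, is smaller than the gap from the HOMO of partner A to the LUMO of partner B at B3LYP-D3(BJ)/def2-SVP, 6.8 eV. Bringing the partners into shape has its price: the electronic distortion energy of partner B at B3LYP-D3(BJ)/def2-SVP in the gas phase, 11.0 kcal/mol, is smaller than that of partner A, 12.3 kcal/mol. Set against that cost stands an electronic interaction energy of -14.9 kcal/mol between the two distorted partners at the transition state at B3LYP-D3(BJ)/def2-SVP in the gas phase. Over the whole step the calculation arrives at a reaction energy of -76.2 kcal/mol in electronic energy between the minima at the two ends of the path at B3LYP-D3(BJ)/def2-TZVP//B3LYP-D3(BJ)/def2-SVP in the gas phase. The last question is the climb to the saddle point. On the geometries optimised at B3LYP-D3(BJ)/def2-SVP, the saddle point's and those of the minima on both sides, the barrier in electronic energy above the complex of the two partners in the gas phase comes to 15.5 kcal/mol at B3LYP-D3(BJ)/def2-SVP, 19.0 kcal/mol at M06-2X/6-311+G(d,p), 15.2 kcal/mol at PBE0-D3(BJ)/def2-TZVP, 18.5 kcal/mol at ωB97X-D/def2-SVP and 16.2 kcal/mol at B3LYP-D3(BJ)/def2-TZVP. The blind forecast of 12.0 kcal/mol for the barrier in electronic energy above the complex of the two partners at B3LYP-D3(BJ)/def2-TZVP//B3LYP-D3(BJ)/def2-SVP in the gas phase came out 4.2 kcal/mol too low. This step's reaction energy is better taken from ωB97M-V/def2-TZVP, which on the same geometries gives -85.5 kcal/mol.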